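The question: how high is the barrier of the step below at each of three levels of theory, and how far do the numbers differ from level to level?

In the reactant `O=[N+]([O-])[C@@H]1[C@@H](C2CC2)[C@@H:2]2[CH:1]=[N:4][C@H:5]1[N:8]=[N:7]2`, C2 and C5 are the two bridgehead atoms of a bicyclic skeleton. C2 carries N7 and C5 carries N8, and a double bond joins N7 and N8. A second bridge runs from C2 through C1 and N4 to C5, with a double bond between C1 and N4. The third bridge holds two saturated carbons: the one bonded to C5 bears the nitro group, and the one bonded to C2 bears the cyclopropyl group.

The step as drawn is `O=[N+]([O-])[C@@H]1[C@@H](C2CC2)[C@@H:2]2[CH:1]=[N:4][C@H:5]1[N:8]=[N:7]2>>O=[N+]([O-])[C@@H]1[C@@H](C2CC2)[CH:2]=[CH:1][N:4]=[CH:5]1.[N:7]#[N:8]`.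

As drawn, from left to right, this step is a retro-Diels-Alder loss of dinitrogen from the bicyclic adduct of an azine and an alkene.

Both C2-N7 and N8-C5 break. C2-C1 rises to a double bond, N4-C1 drops to a single bond and C5-N4 rises to a double bond, while N7 and N8 leave as `N#N`. What stays behind is `O=[N+]([O-])[C@H]1C=NC=C[C@@H]1C1CC1`, a six-membered ring that still bears the nitro and cyclopropyl groups.

The saddle point and the minima on both sides were optimised at B3LYP-D3(BJ)/def2-SVP, and the other two levels are single points on those geometries. How high is the barrier at the level of the geometries? What do the two single points give? And how far does each of them differ from the geometries' own level?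

Throughout, barriers are counted from the reactant at its lowest located minimum; unless something else is named they are given in electronic energy, in the gas phase, at B3LYP-D3(BJ)/def2-SVP.

The calculation gives the step a 7.3 kcal/mol barrier at B3LYP-D3(BJ)/def2-SVP in the gas phase, in electronic energy, above the reactant at its lowest located minimum. The first single point yields a 7.2 kcal/mol barrier at B3LYP-D3(BJ)/6-31G(d)//B3LYP-D3(BJ)/def2-SVP in the gas phase, in electronic energy, above the reactant at its lowest located minimum. The second single point assigns the step an 11.1 kcal/mol barrier at PBE0-D3(BJ)/def2-SVP//B3LYP-D3(BJ)/def2-SVP in the gas phase, in electronic energy, above the reactant at its lowest located minimum.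

Now the reaction energies, taken in the same order. The step as a whole comes out with a -30.8 kcal/mol reaction energy at B3LYP-D3(BJ)/def2-SVP in the gas phase, in electronic energy, between the separate, relaxed molecules of the two sides. The first single point yields a -29.0 kcal/mol reaction energy at B3LYP-D3(BJ)/6-31G(d)//B3LYP-D3(BJ)/def2-SVP in the gas phase, in electronic energy, between the separate, relaxed molecules of the two sides. The second single point assigns the step a -22.4 kcal/mol reaction energy at PBE0-D3(BJ)/def2-SVP//B3LYP-D3(BJ)/def2-SVP in the gas phase, in electronic energy, between the separate, relaxed molecules of the two sides.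

How far, then, do the two single-point barriers stand from the one at the level of the geometries? For the first single point, from B3LYP-D3(BJ)/def2-SVP to B3LYP-D3(BJ)/6-31G(d)//B3LYP-D3(BJ)/def2-SVP the barrier, counted from the reactant at its lowest located minimum, moves by 0.1 kcal/mol, which counts as about the same; both barriers are in electronic energy in the gas phase. For the second single point, from B3LYP-D3(BJ)/def2-SVP to PBE0-D3(BJ)/def2-SVP//B3LYP-D3(BJ)/def2-SVP the barrier, counted from the reactant at its lowest located minimum, rises by 3.8 kcal/mol; both barriers are in electronic energy in the gas phase.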